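Two bonds form and two break in `CC[CH:7]([OH:1])[CH2:4]O.[NH:9]=[CH2:5]>>CC[CH:7]=[O:1].O[CH2:4][CH2:5][NH2:9]`: C4-C5 and N9-H1 are the new ones, C4-C7 and H1-O1 are lost. C7-O1 rises to a double bond. C5-N9 drops to a single bond. I trace the atoms to be sure. H1 starts on O1 and ends on N9. C4 carries its hydroxyl group and starts on C7; it ends on C5. C7 keeps its ethyl group and becomes the carbonyl carbon of `CC[CH:7]=[O:1]`. That leaves `[NH2:9][CH2:5][CH2:4]O` as the other product, with C4 and C5 joined. The bookkeeping closes. At the saddle point the reacting atoms form a ring of six atoms. I walk round it: C4, C5, N9, H1, O1, C7, and back to C4.

That saddle point and the minima on both sides were optimised at B3LYP-D3(BJ)/def2-SVP. Every other level here is a single point on those geometries. I fix that and move on. What does each of the other levels do to the barrier? How high is the barrier at each level? And what becomes of the reaction energy? I settle the convention now: unless something else is named, an energy here is an electronic energy at B3LYP-D3(BJ)/def2-SVP in the gas phase, and a barrier is counted from the separated molecules.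

Shifts come first. For the first single-point level, in electronic energy in the gas phase, the change from B3LYP-D3(BJ)/def2-SVP to M06-2X/def2-TZVP//B3LYP-D3(BJ)/def2-SVP raises the barrier, counted from the separated molecules, by 12.7 kcal/mol. For the second, in electronic energy in the gas phase, the change from B3LYP-D3(BJ)/def2-SVP to ωB97M-V/def2-TZVP//B3LYP-D3(BJ)/def2-SVP raises the barrier, counted from the separated molecules, by 13.4 kcal/mol.

Now the barriers themselves, in the same order, starting from the level of the geometry. There I have a barrier in electronic energy above the separated molecules at B3LYP-D3(BJ)/def2-SVP in the gas phase that comes to 49.8 kcal/mol. Next stands a barrier in electronic energy above the separated molecules at M06-2X/def2-TZVP//B3LYP-D3(BJ)/def2-SVP in the gas phase that comes to 62.5 kcal/mol. Then comes a barrier in electronic energy above the separated molecules at ωB97M-V/def2-TZVP//B3LYP-D3(BJ)/def2-SVP in the gas phase that comes to 63.2 kcal/mol.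

My last question is the energy of the whole step, the product molecules against the reactant molecules. I begin again with the geometry's own level, which gives a -12.5 kcal/mol reaction energy in electronic energy between the separate, relaxed molecules of the two sides at B3LYP-D3(BJ)/def2-SVP in the gas phase. Next I note a -9.7 kcal/mol reaction energy in electronic energy between the separate, relaxed molecules of the two sides at M06-2X/def2-TZVP//B3LYP-D3(BJ)/def2-SVP in the gas phase. Then I write down a -10.4 kcal/mol reaction energy in electronic energy between the separate, relaxed molecules of the two sides at ωB97M-V/def2-TZVP//B3LYP-D3(BJ)/def2-SVP in the gas phase.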